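Start with what you can read off the drawing, `Br[C@H:5]1[CH2:3][C:4](c2ccccc2)=[N:9]1>>Br/[CH:5]=[N:9]\[C:4](c1ccccc1)=[CH2:3]`: which groups sit on or next to the reacting atoms? On the left, C5 carries a bromine atom and a hydrogen. C3 is a methylene group, with its two hydrogens. C4 carries a phenyl group, and N9 carries no substituent at all. The bromine and the phenyl group therefore sit on the two carbons that flank the nitrogen, and the methylene carbon lies between those same two carbons on the other side.

The step drawn here, read from left to right, is a four-electron ring opening of a 1-azetine.

What is the molecule on the left? The reactant `Br[C@H:5]1[CH2:3][C:4](c2ccccc2)=[N:9]1` is a four-membered ring of three carbons and one nitrogen, with one double bond in the ring and a phenyl ring attached to it. C5 is drawn as a stereocentre. And the molecule on the right? The product `[CH2:3]=[C:4](/[N:9]=[CH:5]\Br)c1ccccc1` is an open chain, and you can walk along it atom by atom: C3, C4, N9, C5.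

Which bonds change? Take the single bond that is cut. C3-C5 breaks, and that is what opens the ring. No new link between atoms appears anywhere, so the chain holds the same connections as the ring, minus that one. The electrons are what move. C3-C4 rises to a double bond. N9-C5 rises to a double bond. C4-N9 drops to a single bond. Count the bonds at each atom and you see that this bookkeeping closes.

Where do the groups end up? The bromine stays on C5, which also keeps its hydrogen and is now doubly bonded to the nitrogen. The phenyl group stays on C4, which now sits at the branch of the chain. C3 becomes a methylene end, doubly bonded to C4. So the product has two double bonds outside the phenyl ring, joined through the nitrogen.

Now the question for this case: on the path from ring to chain, where does the saddle point lie?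

Energies are electronic, at B3LYP-D3(BJ)/def2-SVP in the gas phase, counted from the minimum at the reactant end of the path; how far a bond has come means the share made of its change in Wiberg bond order between the path's two ends. 41.3 kcal/mol up to the saddle point, -5.4 kcal/mol from end to end of the path. The saddle point has C3-C5 at 2.15 Å (bond order 0.55). The 284 steps of its class, computed alike, have a median of 46% for how far the breaking bond has come at the saddle point, and eight of ten lie between 44% and 50%; here it is 47%: this step lies inside that span. These steps split at their median reaction energy, -6.2 kcal/mol: the more downhill half has its saddle points at a median of 45%, the other half at 47%: in this class the bonds have come less far at the saddle points of the more downhill steps; this step is of the less downhill half. Three classes, computed alike and ordered by their median reaction energies, each with that median and, behind it, the median of how far the bonds have come at its saddle points: a 1,3-dipolar cycloaddition of a nitrile sulfide to an alkyne, 205 steps: -75.4 kcal/mol, 18%; a 1,3-dipolar cycloaddition of an azimine to an alkene, 45 steps: -26.9 kcal/mol, 39%; this step's class, 284 steps: -6.2 kcal/mol, 46%. In this step's class the bonds have come within 4 points of the class's median in eight of ten or more of the steps: so much to allow for on a next step of the class; less far the more downhill that next step is.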